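The starting molecule is an allyl vinyl ether whose vinyl part carries a phenoxy group at its remote carbon; the product is an aldehyde with the phenoxy group and an allyl group on the carbon beside the carbonyl group.

`c1ccc(O/[CH:5]=[CH:1]\[O:8][CH2:3][CH:7]=[CH2:6])cc1>>c1ccc(O[C@@H:5]([CH2:6][CH:7]=[CH2:3])[CH:1]=[O:8])cc1`

As drawn, C5-C6 forms and O8-C3 breaks, and the reacting atoms form a ring of six atoms at the transition state, a chair.

The Wiberg bond orders (IAO basis, at B3LYP-D3(BJ)/def2-SVP) of the bonds that change, each at the reactant end of the path, at the transition state and at the product end: C5-C6 0.00, 0.27, 0.96; O8-C3 0.92, 0.36, 0.00; C1-O8 1.02, 1.43, 1.94; C3-C7 1.02, 1.43, 1.97; C5-C1 1.80, 1.41, 0.96; C7-C6 1.97, 1.52, 1.03.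

O8-C3 joins the ether oxygen to the allyl methylene group, while C5-C6 links the carbon bearing the phenoxy group to the terminal methylene carbon of the allyl group. In the calculation, of the bonds that form or break, O8-C3, which breaks, has come furthest at the transition state, 61% of its change in bond order, and C5-C6, which forms, least, 28%.

A synchronicity of 1 would mean that the bonds that form or break (C5-C6 and O8-C3) have all gone through the same share of their change in bond order at the transition state; it is 0.63, and the bonds that only change their order are not counted in it.

O8-C3 makes up 56% of the stretching of the two forming and breaking bonds in the transition state's imaginary mode (371i cm-1): the largest share.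

Again reactant end, transition state, product end of the path: the labelled atoms' IAO charges, at B3LYP-D3(BJ)/def2-SVP, in e: C5 0.02, 0.03, 0.06; C1 -0.02, 0.08, 0.26; O8 -0.36, -0.43, -0.36; C3 -0.04, -0.14, -0.29; C7 -0.13, -0.16, -0.13; C6 -0.28, -0.23, -0.26.

C3 is the methylene carbon of the allyl group, bonded to the ether oxygen O8 on one side and to the olefinic carbon C7 on the other; in the product it is the terminal carbon of the new vinyl group. By the computed charges, the largest shift toward negative charge among the labelled atoms on the way to the transition state is C3's: 0.10 e.

Added up over the changing bonds that end at one atom, the Wiberg orders at the reactant end of the path, at the transition state and at the product end come to: C3 (O8-C3 and C3-C7): 1.94, 1.79, 1.97, lowest at the transition state.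

For the passage of the allyl group from oxygen to carbon the calculation gives a 32.7 kcal/mol barrier in electronic energy above the reactant at its lowest located minimum at ωB97M-V/def2-TZVP//B3LYP-D3(BJ)/def2-SVP in the gas phase.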